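In `C[C:2]#[N+:5][CH2-:1].C[C:6](C1CC1)=[CH2:7]>>C[C:2]1=[N:5][CH2:1][CH2:7][C@:6]1(C)C1CC1`, a methyl group sits on C2 and two hydrogens on C1, the two carbon ends of the chain through N5; on the alkene, C6 carries a methyl group and a cyclopropyl ring, and C7 carries two hydrogens.

As drawn, from left to right, this step is a 1,3-dipolar cycloaddition of a nitrile ylide to an alkene.

Which bonds are made? The new bond C2-C6 joins the methyl-bearing end of the ylide to the alkene carbon with the two substituents. The new bond C1-C7 joins the two methylene ends.

What becomes of the alkene? C6-C7 drops to a single bond.

What is new in the product? A five-membered ring closes through C2, N5, C1, C7 and C6, and it holds a carbon-nitrogen double bond where the ylide is drawn with a triple bond. C6 now bears four carbon substituents, methyl, cyclopropyl, C2 and C7, and is a stereocentre drawn with one configuration. C2 bears its methyl group and the double bond to nitrogen.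

The geometries come from B3LYP-D3(BJ)/def2-SVP; the barriers, electronic energies in the gas phase, count from the separated molecules.

This step's barrier reads 8.8 kcal/mol at M06-2X/def2-TZVP and 8.3 kcal/mol at ωB97M-V/def2-TZVP, a move by -0.5 kcal/mol. In its class, 105 steps computed alike, the same change comes to -0.2 kcal/mol in the median and to between -0.5 kcal/mol and +0.1 kcal/mol in eight of ten: this step lies at the lower edge of that span. In the median the class hardly moves, by -0.2 kcal/mol: what matters is the allowance; take the barrier at M06-2X/def2-TZVP of a next step computed alike and add the median of its class; the barrier at ωB97M-V/def2-TZVP should lie within 0.3 kcal/mol of that: in the class itself that held for eight of ten or more of the steps. Taken as it is, this step's barrier at M06-2X/def2-TZVP misses the one at ωB97M-V/def2-TZVP by 0.5 kcal/mol; with the median added it reads 8.6 kcal/mol and misses by 0.3 kcal/mol: within the allowance. None of the 105 steps counted is this step.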